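Which bonds have to be made and broken between the labelled atoms of `C[C:3]1=[C:4](c2cccc([N+](=O)[O-])c2)[N:1](C)[C:9](=[O:5])[C:7]1=O>>C[C:3](/[C:4](c1cccc([N+](=O)[O-])c1)=[N:1]/C)=[C:7]=O.[C-:9]#[O+:5]`?

As drawn, from left to right, this step is a loss of carbon monoxide from a pyrrole-2,3-dione to an imidoylketene.

Two bonds break, N1-C9 and C9-C7, and no bond forms between atoms that are apart in the reactant. Four further bonds change their order: N1-C4, C3-C4, C7-C3 and C9-O5.

What carries these bonds in the reactant? It is a five-membered ring of N1, C9, C7, C3 and C4. C9 and C7 are neighbouring carbonyl carbons: C9 bears O5 through a double bond and stands on N1, while C7 bears an oxygen without a label and stands on C3. N1 bears a methyl group and is bonded to C4 as well as C9. C3 and C4 share the one carbon-carbon double bond of the ring. C3 bears another methyl group, and C4 bears a phenyl ring with a nitro group in the meta position.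

What becomes of the ring? With N1-C9 and C9-C7 broken, C9 and O5 stand apart from the other ring atoms, and the remaining atoms form the open chain `C/N=C(/C(C)=C=O)c1cccc([N+](=O)[O-])c1`.

What is new in each product? In the chain, N1-C4 rises to a double bond, giving an imine unit whose nitrogen N1 keeps its methyl group and whose carbon C4 keeps the nitrophenyl group. C7-C3 rises to a double bond, giving the ketene unit, and C3-C4 drops to a single bond between the two units. In the small product, `[C-:9]#[O+:5]`, C9-O5 rises to a triple bond, with a formal negative charge on C9 and a formal positive charge on O5.

Both barriers count from the reactant at its lowest located minimum, at B3LYP-D3(BJ)/def2-SVP in the gas phase, with geometries and harmonic frequencies of that level; in this class one molecule passes through the saddle point. The energy that vibrations keep at absolute zero, the zero-point energy, differs between starting point and saddle point: that difference is added. In electronic energy 50.0 kcal/mol, with zero-point energy 46.5 kcal/mol: this reaction's correction comes to -3.5 kcal/mol. Four in five of 176 counted reactions of the class show a correction from -3.7 kcal/mol to -3.2 kcal/mol, median -3.5 kcal/mol. For a further reaction of the class: its electronic barrier less 3.5 kcal/mol, margin 0.3 kcal/mol: enough in at least four of five counted reactions. 50.0 kcal/mol less 3.5 kcal/mol leaves 46.5 kcal/mol; computed: 46.5 kcal/mol; the gap, 0.0 kcal/mol, lies inside the margin.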